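What barrier does the step `C/[C:4](c1ccc(F)cc1)=[NH+:9]\c1ccc(OC)cc1C1=NN(CC1)C(=O)C.C[c:8]1[nH:2]cc[cH:1]1.[O-]P(=O)(Oc1ccccc1)Oc1ccccc1>>c1(ccc(F)cc1)[C@:4]([C@@H:1]1C=C[NH+:2]=[C:8]1C)([NH:9]c1ccc(OC)cc1C1=NN(CC1)C(=O)C)C.c1ccccc1OP(Oc1ccccc1)(=O)[O-]` have, and how long is C4-C1 at its transition state? The forecaster could see the structures and the bonds that change. It could see no number of the calculation.

The change drawn is an addition of an indole or pyrrole to an iminium ion, with a phosphate beside both. In the reactants C4 carries a methyl group and a fluorophenyl ring and is double-bonded to N9, which bears a hydrogen and the positive charge. The aryl ring on N9 also carries a methoxy group and an acetylated five-membered ring. In the pyrrole ring, C1 is the ring carbon next to the methyl-bearing C8, and N2 carries a hydrogen. In the product the new bond C4-C1 forms, N9-C4 falls to a single bond, C1-C8 becomes single and C8-N2 becomes a double bond. The diphenyl phosphate is drawn the same on both sides.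

The forecaster reasoned that the quaternary centre built at C4 would raise the barrier. It argued that conjugation with the two aryl rings should make the iminium ion less electrophilic. The phosphate should bind the iminium ion tightly and pull its proton toward itself, which would weaken the electrophile further. The forecaster expected the pyrrole to be a strong nucleophile, and it reasoned that a stronger attraction between N2 and the phosphate would offset part of the cost. The forecaster concluded with a single figure for the barrier. It reasoned that the addition product would lie above the reactants, so the transition state should be fairly late. The forecaster concluded with a figure for C4-C1 at the transition state that would sit above a finished single bond.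

Values are gas-phase electronic energy, measured from the minimum at the start of the path, unless said otherwise; at the start of the path the molecules form a single complex. Both energies and geometries were taken from OrbMol v2, which is a neural network potential.

For this addition the calculation finds a barrier of 27.5 kcal/mol. The blind forecast of 17.0 kcal/mol for the barrier ended up 10.5 kcal/mol too low. The step comes with a 22.1 kcal/mol reaction energy from start to end of the path, where the products stay together as an ion pair. The path was followed from one initial conformer.

How far have the bonds changed? GFN2-xTB provided the Wiberg bond orders. The computed structure shows C4-C1 with a bond order of 0.43 at the saddle, beside N9-C4 with a bond order of 1.25. The two ring bonds appear as C1-C8 with a bond order of 1.21 and C8-N2 with a bond order of 1.43.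

Now the length of the new bond. The computed product has C4-C1 of length 1.62 Å at the path's product end. The optimised saddle structure has a C4-C1 distance of 2.03 Å in the transition state. The forecast of 2.05 Å for C4-C1 lay 0.02 Å too long. The potential approximates ωB97M-V in def2-TZVPD. To agree with DFT on steps of this kind, the energy of the saddle point was raised by four tenths of a kcal/mol.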